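Read as drawn, the reaction `COC(=O)[C:4](C)=[N+:8]=[N-:1].FC(F)(F)[C:9]#[CH:7]>>COC(=O)[C@:4]1(C)[N:8]=[N:1][CH:7]=[C:9]1C(F)(F)F` places a methyl group and a methyl ester group on the diazo carbon C4, and on the alkyne side a trifluoromethyl group on C9, whose neighbour C7 is the terminal carbon and bears one hydrogen. The step drawn here, read from left to right, is a 1,3-dipolar cycloaddition of a diazo compound to an alkyne.

The left side consists of two separate molecules. One is the diazo compound `COC(=O)[C:4](C)=[N+:8]=[N-:1]`, an open chain in which C4 is doubly bonded to N8 and N8 is doubly bonded to the end nitrogen N1, with a formal positive charge on N8 and a formal negative charge on N1. The other is the terminal alkyne `[CH:7]#[C:9]C(F)(F)F`, in which C9 and C7 share a triple bond. The right side is one molecule, `COC(=O)[C@:4]1(C)[N:8]=[N:1][CH:7]=[C:9]1C(F)(F)F`, a neutral ring of five atoms running C4, N8, N1, C7, C9 and back to C4. Two bonds are new on this side: C4-C9 forms between the diazo carbon and the substituted alkyne carbon, and N1-C7 forms between the end nitrogen and the terminal alkyne carbon. No bond is broken outright. C4-N8 drops to a single bond, and C9-C7 is a double bond on the right. The formal charges of N8 and N1 are absent from the product. C4 has four different groups on it in the ring, and the product is drawn as one of its two mirror-image forms.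

By reaction energy is meant the difference between the separate, relaxed molecules of the two sides; one set of geometries, optimised at B3LYP-D3(BJ)/def2-SVP, serves both levels; electronic energies in the gas phase are used throughout. From B3LYP-D3(BJ)/def2-SVP to B3LYP-D3(BJ)/def2-TZVP this step's reaction energy goes from -52.1 kcal/mol to -44.5 kcal/mol, a shift of +7.6 kcal/mol. Over 479 counted steps of this class, the median shift is +5.4 kcal/mol, with eight of ten between +4.5 kcal/mol and +7.5 kcal/mol; among those counted, this step lies over that span. As to a further step of the class, add 5.4 kcal/mol to the value at B3LYP-D3(BJ)/def2-SVP, and the result estimates that step's reaction energy at B3LYP-D3(BJ)/def2-TZVP, usually to within 2.1 kcal/mol, as far as that span reaches from the median; such a margin covers the move from one level to the other and says nothing of the error left at the second. For this step the rule yields -52.1 kcal/mol plus 5.4 kcal/mol, that is -46.7 kcal/mol, against -44.5 kcal/mol at B3LYP-D3(BJ)/def2-TZVP, 2.2 kcal/mol away, outside the margin.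

How often such an estimate holds was counted on some computed cases of the class; for further cases it may hold less often.

On the same geometries the more reliable ωB97M-V/def2-TZVP gives this step a reaction energy of -54.1 kcal/mol.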